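Groups around the reacting atoms, read off `C[CH:6](N)[NH:2][CH:1](O)[CH:5](C)C>>C/[C:6](N)=[NH+:2]/[CH-:1]O.C[CH2:5]C`: C6 carries a methyl group, an amino group, H6 and N2; N2 carries one hydrogen and links C6 to C1; C1 carries a hydroxyl group, one hydrogen and C5; C5 is the branch carbon of an isopropyl group, with two methyl groups and one hydrogen of its own. By its class are meant the steps of two public data sets, computed anew, that share its pattern of bonds formed, broken and changed in order between the same elements. Note for later: the reactant is one open, branched chain of nine heavy atoms, six carbons, two nitrogens and one oxygen, uncharged and ring-free. N2 stands between two carbons that each bear a further heteroatom, nitrogen on C6 and oxygen on C1. C1 and C5 are neighbours, while C6 and C5 are three bonds apart along the chain, through N2 and C1. Four bonds change in this one step. C1-C5 breaks, and that splits the molecule in two: the isopropyl group comes away from the chain. C6-H6 breaks and C5-H6 is the new bond, so H6 crosses from C6 to C5. C6-N2 rises to a double bond. One product is propane: C5 now bears two hydrogens, the former H6 among them, beside its two methyl groups. The other has six heavy atoms and is open-chain: C6 bears the methyl and amino groups and no hydrogen, N2 bears its hydrogen and a formal plus charge, and C1, with its hydroxyl group and one hydrogen, bears a formal minus charge with no carbon neighbour left. The two formal charges sit on neighbouring atoms, and this product is neutral overall. On geometries from B3LYP-D3(BJ)/def2-SVP throughout: electronic energies in the gas phase, with barriers from the minimum at the reactant end of the path. From M06-2X/def2-TZVP to ωB97M-V/def2-TZVP this step's barrier goes from 86.2 kcal/mol to 86.4 kcal/mol: by +0.2 kcal/mol. For that change the class's median is +0.4 kcal/mol over 79 steps computed alike; eight of ten lie between -0.1 kcal/mol and +0.8 kcal/mol; this step lies inside that span. Between M06-2X/def2-TZVP and ωB97M-V/def2-TZVP the class's median move is small, +0.4 kcal/mol: on a next step of this class computed alike it is the allowance that counts: 0.5 kcal/mol around the barrier at M06-2X/def2-TZVP with the median added, as in eight of ten or more of these steps. This step's own sum, 86.6 kcal/mol, misses its barrier at ωB97M-V/def2-TZVP by 0.2 kcal/mol: within the allowance; with nothing added the two barriers lie 0.2 kcal/mol apart; this step is one of the 79 steps counted.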